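For the step `C=[C:7]=[C:1](C)[O:9][C:8](C)(C)[CH3:4]>>C=[C:7](/[C:1](C)=[O+:9]\[C-:8](C)C)[CH3:4]`, how high is the barrier, where does the transition state lie, and how do the changing bonds behave along the path?

On the left of the arrow, C8 is a quaternary carbon. It carries three methyl groups, one of which is C4, and it is joined through O9 to C1. C1 carries a methyl group of its own and a double bond to C7. C7 is the central carbon of the allene, and its other double bond goes to a terminal methylene. C8 and C7 are not bonded to each other: they are linked only through O9 and C1.

On the right of the arrow, C4 sits on C7 as a methyl group, so C7 has three carbon neighbours: C1, C4 and the methylene. C8 keeps two methyl groups and bears a formal negative charge. O9 stands next to it, bears a formal positive charge and is drawn with a double bond to C1. The formal charges cancel, so the species as drawn is neutral overall. One bond forms and one breaks: C4-C7 forms and C8-C4 breaks. In the same step C1-C7 drops to a single bond.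

From these structures the forecaster pictured a methyl group moving as a cation from C8 to C7. The forecaster argued that such a shift would be intrinsically hard. It reasoned that a methyl bridging two carbons would be poorly stabilised. The forecaster thought the oxygen would be only a modest donor. It also thought the central allene carbon would not be eager to receive a cation. The forecaster expected the zwitterion to lie much higher in energy than the reactant, and it inferred a strongly uphill step. A transition state on such a step should be late and should resemble the zwitterion. The C4-C7 bond would then be largely formed and the C8-C4 bond largely broken. The forecaster concluded that the barrier would be very high for so poor a migrating group. The forecaster expected C8-C4 to stretch before C4-C7 because the quaternary carbon would have to release the methyl before the methyl could reach C7. The forecaster assumed a single concerted migration with one transition state and no hidden intermediate.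

The path can now be followed from the reactant end. What follows is electronic energy at B3LYP-D3(BJ)/def2-SVP in the gas phase wherever nothing else is named, with each barrier counted from the minimum at the reactant end of the path. Bond orders are Wiberg bond orders in the IAO basis and charges are IAO charges.

Two distances carry the account on the reactant side of the saddle point: C8-C4, which breaks, and C4-C7, which forms. At 27% of the stretch of the path in which the bonds change the electronic energy at B3LYP-D3(BJ)/def2-SVP in the gas phase is 57.4 kcal/mol above the minimum at the reactant end of the path, with C4-C7 at 2.20 Å (bond order 0.18), C8-C4 at 1.93 Å (0.77).

Where on the path is the saddle point? The transition state lies at 50% of the stretch of the path in which the bonds change. The blind forecast that the transition state would be late does not hold: judged by how far the bond changes have come, the transition state is central.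

How high is it? The height of the saddle point comes out as a barrier of 67.6 kcal/mol in electronic energy above the minimum at the reactant end of the path at B3LYP-D3(BJ)/def2-SVP in the gas phase. Next to it stands a barrier of 71.5 kcal/mol in electronic energy above the minimum at the reactant end of the path at ωB97M-V/def2-TZVP//B3LYP-D3(BJ)/def2-SVP in the gas phase. The blind forecast of 68.0 kcal/mol for the barrier in electronic energy above the minimum at the reactant end of the path at B3LYP-D3(BJ)/def2-SVP in the gas phase lies 0.4 kcal/mol over the calculated value and counts as a hit.

Do C8-C4 and C4-C7 change together or one after the other? C8-C4 and C4-C7 are about equally far along at the transition state. C8-C4 is half changed at 48% of the stretch of the path in which the bonds change, and C4-C7 is half changed at 51% of that stretch. Concerning the sequence, the blind forecast that C8-C4 would change before C4-C7 along the path stays open: the calculation does not settle it. For the form of the profile, the forecast that the path would run in one stage holds: the path runs in one stage.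

Past the saddle point, the same two distances deserve another look. Here the calculation places a point where at 73% of the stretch of the path in which the bonds change the electronic energy at B3LYP-D3(BJ)/def2-SVP in the gas phase is 58.2 kcal/mol above the minimum at the reactant end of the path, with C4-C7 at 1.77 Å (bond order 0.81), C8-C4 at 2.23 Å (0.20). The point at 73% of that stretch is not the path's end: its energy stands 28.8 kcal/mol above the minimum at the product end of the path. The step as a whole carries a 29.4 kcal/mol reaction energy in electronic energy between the minima at the two ends of the path at B3LYP-D3(BJ)/def2-SVP in the gas phase. B3LYP-D3(BJ)/def2-SVP puts this step's reaction energy too low: on the same geometries ωB97M-V/def2-TZVP gives +41.3 kcal/mol.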